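Let us put the two structures side by side on the board, `[H]/N=[C:1]1\C[CH:8]=[CH:7][CH:3]1O` on the left and `[H]/N=[C:1]1\C[CH:8]1/[CH:7]=[CH:3]\O` on the right, and begin where the forecaster began. The forecaster thought at once of a carbon shift inside a carbocycle. It pictured C1 as a migrating carbon that would be bound to both ends of the unit C3, C7, C8 while it crosses.

What we can read off the drawing ourselves is plain enough. The reactant is a five-membered ring in which C1 carries the imine and C3 carries the hydroxyl group. C3-C1 breaks and C1-C8 forms. The double bond drawn at C7-C8 drops to a single bond, and C3-C7 rises to a double bond. The product has a three-membered ring, and the chain that hangs on C8 ends in the hydroxyl-bearing C3.

Now the forecaster's line toward its guesses. The forecaster reasoned that the electrons left on the ring side would spread over C3, C7 and C8 once C3-C1 stretches, and that the hydroxyl group would feed into that unit. It reasoned that the imine would spread unpaired electron character from C1 onto nitrogen. Both ends of the breaking bond should then be stabilised, so the forecaster expected a barrier pulled down from that of a plain hydrocarbon of this kind. Against that, the forecaster argued that a small ring and an enol would lie above the five-membered ring in energy. The product should therefore sit above the reactant, and the forecaster concluded that the transition state would be late. For the geometry, the forecaster expected two stretched partial bonds, and it guessed that C1-C8 would be the shorter of them.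

So much for the view from the structures alone. We turn to the saddle point itself, where the reacting atoms C1, C3, C7 and C8 form a ring of four atoms. We start with the new bond, and the optimised structure has C1-C8 measuring 1.87 Å at the transition state. On this distance, the forecast of 2.20 Å for C1-C8 is 0.33 Å longer than the calculated value. For reference we note C1-C8 measuring 1.48 Å at the product end of the path.

Next we look at the bond that opens the ring. The path starts with C3-C1 measuring 1.53 Å at the reactant end of the path. At the top of the path we find C3-C1 measuring 2.17 Å at the transition state. The forecast of 2.32 Å for C3-C1 is 0.15 Å longer than the calculated value and counts as a hit.

How far have the two bonds come in electronic terms? A word on conventions before we answer: by bond order is meant the Wiberg bond order in the IAO basis, by charge the IAO charge. The saddle point carries a bond order of 0.32 for C1-C8 at the transition state and a bond order of 0.24 for C3-C1. Put as progress, C1-C8 has covered 33% of the way to its product bond order, and C3-C1 has covered 77% of the way to its product bond order. The two bonds of the three-carbon unit show a bond order of 1.20 for C3-C7 and a bond order of 1.14 for C7-C8. For the pair that forms and breaks, on average the two forming and breaking bonds stand at 55% of their change in bond order. That brings us to where the saddle point lies along the path: the blind forecast that the transition state would be late does not hold: the saddle point is central.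

The motion across the top is worth a line on the board as well. The vibrational analysis has a single imaginary frequency of 407i cm-1. Within that mode, of the stretching of the two forming and breaking bonds in the imaginary mode, C3-C1 makes up 63%.

What remains is the height of the climb. For the energies we fix the convention once: the level is B3LYP-D3(BJ)/def2-SVP in the gas phase and the energies are given in electronic energy, unless something else is named; a barrier is counted from the minimum at the reactant end of the path. Between the two ends, the calculation finds a reaction energy of 34.8 kcal/mol in electronic energy between the minima at the two ends of the path at B3LYP-D3(BJ)/def2-SVP in the gas phase. For the climb itself it returns a 90.7 kcal/mol barrier in electronic energy above the minimum at the reactant end of the path at B3LYP-D3(BJ)/def2-SVP in the gas phase. Set against that number, the blind forecast of 47.0 kcal/mol for the barrier in electronic energy above the minimum at the reactant end of the path at B3LYP-D3(BJ)/def2-SVP in the gas phase lies 43.7 kcal/mol under the calculated value.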